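I start with the drawing: `Clc1ccccc1[C:5]#[N+:2][O-:1].C/[CH:7]=[CH:4]\C=O>>C[C@@H:7]1[O:1][N:2]=[C:5](c2ccccc2Cl)[C@@H:4]1C=O`. C5 carries a benzene ring, and the chlorine stands on the ring carbon next to the point of attachment. C5 is triply bonded to N2. N2 bears a plus charge and O1 bears a minus charge. In the other partner, C4 and C7 share the double bond. C7 carries a methyl group and C4 carries the aldehyde group.

Now I read the right-hand side. C5-C4 forms. O1-C7 forms. C4-C7 drops to a single bond. C5-N2 is triple on the left and double on the right. The product has a ring of five atoms.

The step drawn here, read from left to right, is a 1,3-dipolar cycloaddition of a nitrile oxide to an alkene.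

So how high is the barrier? Is it one number? How far does it move from one kind of energy to the next, and from one level to the next? I fix my reference before I answer. Energies are given in electronic energy at ωB97M-V/def2-TZVP//B3LYP-D3(BJ)/def2-SVP in the gas phase and a barrier is counted from the separated molecules, unless something else is named. My starting point is a barrier that comes to 10.2 kcal/mol above the separated molecules, in electronic energy at ωB97M-V/def2-TZVP//B3LYP-D3(BJ)/def2-SVP in the gas phase.

I go through the kinds of energy in turn. Zero-point energy is the vibrational energy that a molecule keeps even in its lowest state. Adding that term, I get a barrier that comes to 11.1 kcal/mol above the separated molecules, in electronic energy with zero-point energy at ωB97M-V/def2-TZVP//B3LYP-D3(BJ)/def2-SVP in the gas phase. I want the shift as well. Going from electronic energy to electronic energy with zero-point energy at B3LYP-D3(BJ)/def2-SVP in the gas phase moves the barrier, counted from the separated molecules, by 0.9 kcal/mol: the two values count as about the same.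

Enthalpy is next, and the step has a barrier that comes to 10.6 kcal/mol above the separated molecules, in enthalpy at ωB97M-V/def2-TZVP//B3LYP-D3(BJ)/def2-SVP in the gas phase. I note that shift too. Going from electronic energy to enthalpy at B3LYP-D3(BJ)/def2-SVP in the gas phase moves the barrier, counted from the separated molecules, by 0.4 kcal/mol: the two values count as about the same.

Now free energy, where I find a barrier that comes to 24.0 kcal/mol above the separated molecules, in free energy (harmonic, 1 atm) at ωB97M-V/def2-TZVP//B3LYP-D3(BJ)/def2-SVP in the gas phase. This shift I also write down. Going from electronic energy to free energy (harmonic, 1 atm) at B3LYP-D3(BJ)/def2-SVP in the gas phase raises the barrier, counted from the separated molecules, by 13.8 kcal/mol.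

I turn to the low modes. Their treatment leaves me with a barrier that comes to 24.8 kcal/mol above the separated molecules, in free energy (low modes after Grimme, 1 atm) at ωB97M-V/def2-TZVP//B3LYP-D3(BJ)/def2-SVP in the gas phase. Then I change the standard state and reach a barrier that comes to 22.1 kcal/mol above the separated molecules, in free energy (harmonic, 1 M) at ωB97M-V/def2-TZVP//B3LYP-D3(BJ)/def2-SVP in the gas phase. I keep that standard state and bring the low-mode treatment back. The step then has a barrier that comes to 23.0 kcal/mol above the separated molecules, in free energy (low modes after Grimme, 1 M) at ωB97M-V/def2-TZVP//B3LYP-D3(BJ)/def2-SVP in the gas phase.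

That settles the kinds of energy. Now I keep the geometries and swap the method. On the geometries optimised at B3LYP-D3(BJ)/def2-SVP, the saddle point's and those of the minima on both sides, the barrier in electronic energy above the separated molecules in the gas phase comes to 7.2 kcal/mol at B3LYP-D3(BJ)/def2-SVP, 13.5 kcal/mol at B3LYP/6-31G(d), 7.4 kcal/mol at PBE0-D3(BJ)/def2-SVP, 11.5 kcal/mol at ωB97X-D/6-311+G(d,p) and 10.2 kcal/mol at ωB97M-V/def2-TZVP. I take the changes one at a time. First, in electronic energy in the gas phase, the change from B3LYP-D3(BJ)/def2-SVP to B3LYP/6-31G(d)//B3LYP-D3(BJ)/def2-SVP raises the barrier, counted from the separated molecules, by 6.3 kcal/mol. Second, in electronic energy in the gas phase, the change from B3LYP-D3(BJ)/def2-SVP to PBE0-D3(BJ)/def2-SVP//B3LYP-D3(BJ)/def2-SVP moves the barrier, counted from the separated molecules, by 0.2 kcal/mol: the two values count as about the same. Third, in electronic energy in the gas phase, the change from B3LYP-D3(BJ)/def2-SVP to ωB97X-D/6-311+G(d,p)//B3LYP-D3(BJ)/def2-SVP raises the barrier, counted from the separated molecules, by 4.3 kcal/mol.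

Last, I ask where the step leads. The path shows a reaction energy of -25.9 kcal/mol between the minima at the two ends of the path, in electronic energy at B3LYP-D3(BJ)/def2-SVP in the gas phase. It also shows a reaction energy of -36.6 kcal/mol between the minima at the two ends of the path, in electronic energy at ωB97M-V/def2-TZVP//B3LYP-D3(BJ)/def2-SVP in the gas phase.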